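`C[N:4]([C:7]#N)[N:8]=[O:3]`

Two bonds carry this rearrangement: N8-C7 forms and N4-C7 breaks. The starting material is `C[N:4]([C:7]#N)[N:8]=[O:3]`. In it N4 holds three things: a methyl group, the cyano carbon C7 and the nitroso nitrogen N8, which in turn is double-bonded to O3. The product is `C/[N:4]=[N+:8](\[O-:3])[C:7]#N`. There the cyano group sits on N8, N4 keeps only its methyl group and a double bond to N8, N8-O3 has dropped to a single bond, and the drawing puts a formal positive charge on N8 and a formal negative charge on O3. The cyano group moves from one nitrogen to its direct neighbour. While it moves, C7, N4 and N8 make up a three-membered ring at the transition state, and O3 stays outside that ring.

That leaves some plain questions. How high is the climb for such a shift between adjacent atoms? Where on the path does the top lie? How are the lengths of the two bonds to C7 at the top, and how do they stand near the product end? Do the bonds change in one go, or is there a pause on the way?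

Some conventions come in here. In what follows, by bond order is meant the Wiberg bond order in the IAO basis, by charge the IAO charge. Also, energies are given in electronic energy at B3LYP-D3(BJ)/def2-SVP in the gas phase, unless something else is named, and a barrier is counted from the minimum at the reactant end of the path.

The place to look is the cyano carbon C7 and its distance to each of the two nitrogens. As for the course of the changes, along the path the bonds change in one stage. For the new bond the calculation finds that N8-C7 reaches half of its change at 43% of the stretch of the path in which the bonds change. For the old bond, N4-C7 reaches half of its change at 58% of that stretch.

Now to the top of the path, with C7 held between N4 and N8 in the three-membered ring: at 60% of the stretch of the path in which the bonds change the electronic energy at B3LYP-D3(BJ)/def2-SVP in the gas phase is 67.5 kcal/mol above the minimum at the reactant end of the path, with N8-C7 at 1.50 Å (bond order 0.73), N4-C7 at 1.65 Å (0.55). As for the place of the saddle point, the transition state lies at 60% of the stretch of the path in which the bonds change. In terms of bond progress, judged by how far the bond changes have come, the transition state is late.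

The height of the step is a barrier in electronic energy above the minimum at the reactant end of the path at B3LYP-D3(BJ)/def2-SVP in the gas phase that comes to 67.5 kcal/mol. A single-point energy on the same geometry yields a barrier in electronic energy above the minimum at the reactant end of the path at ωB97M-V/def2-TZVP//B3LYP-D3(BJ)/def2-SVP in the gas phase that comes to 70.3 kcal/mol.

What remains is the far side of the top. The thing to watch there is again C7: its contact to N4, where it started, and its bond to N8, where it ends up. Close to the product end, at 95% of the stretch of the path in which the bonds change the electronic energy at B3LYP-D3(BJ)/def2-SVP in the gas phase is 52.4 kcal/mol above the minimum at the reactant end of the path, with N8-C7 at 1.42 Å (bond order 0.96), N4-C7 at 1.94 Å (0.13).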